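`O=c1o[cH:2][cH:5][cH:1][cH:8]1.CC(C)/[CH:9]=[CH:7]/C>>CC(C)[C@@H:9]1[C@H:8]2C(=O)O[C@H:2]([CH:5]=[CH:1]2)[C@H:7]1C`

`O=c1o[cH:2][cH:5][cH:1][cH:8]1.COB(OC)/[CH:9]=[CH:7]/C>>COB(OC)[C@@H:9]1[C@H:8]2C(=O)O[C@H:2]([CH:5]=[CH:1]2)[C@H:7]1C`

Taken from left to right as drawn, the one reaction is a Diels-Alder reaction of a 2-pyrone with an alkene and so is the other.

Same in both: the pyrone on the left-hand side, its ring carbons running C2, C5, C1, C8 and on to the carbonyl carbon, facing an alkene partner with a methyl group on C7. The right-hand side of each member is one molecule, a six-membered carbon ring spanned by the ring ester group, with the carbonyl carbon on C8 and the ring oxygen on C2. Two bonds form in both members: C8-C9 and C2-C7. C8-C1 drops to a single bond, C5-C2 drops to a single bond, C9-C7 drops to a single bond, and C1-C5 rises to a double bond. As drawn, no pair of bonded atoms comes apart completely.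

The one change is the group on C9. The isopropyl member has an isopropyl group there, bound through its central carbon; the dimethoxyboryl member has a dimethoxyboryl group, bound through boron. On the left-hand side, this group sits directly on an alkene carbon, on one end of C9-C7. On the right-hand side, it sits on the same atom, now a ring carbon and one end of the new bond C8-C9. That puts it next to C8 and C7, with C2, C1 and C5 further off.

Only the medium changes; the reaction energies stay electronic and at B3LYP-D3(BJ)/def2-SVP; the four numbers rest on the structures optimised in the gas phase; reaction energies are ranked with their signs, the more negative being the lower, and not ranked at 1.0 kcal/mol or less apart; both reaction energies are defined alike: the difference between the separate, relaxed molecules of the two sides, with the left-hand side subtracted.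

The reaction energies in the gas phase are -25.2 kcal/mol (the isopropyl member) and -22.8 kcal/mol (the dimethoxyboryl member); the isopropyl member's reaction energy is the lower of the two, by 2.4 kcal/mol.

The isopropyl member's reaction energy in a conductor-like polarizable continuum model of acetonitrile amounts to -24.8 kcal/mol, the dimethoxyboryl member's to -22.0 kcal/mol; the difference comes to 2.8 kcal/mol, and the lower value belongs to the isopropyl member.

Subtracting the isopropyl member's reaction energy from the dimethoxyboryl member's gives the energy of a formal exchange: the dimethoxyboryl member's reaction forwards, the isopropyl member's backwards.

Putting the conductor-like model of acetonitrile in place of the gas phase shifts the isopropyl member's reaction energy by +0.4 kcal/mol and the dimethoxyboryl member's by +0.8 kcal/mol; with its sign, the difference is +2.4 kcal/mol before and +2.8 kcal/mol after the change, 0.4 kcal/mol apart.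

For 178 pairs from 125 reactions of the class, the median shift of a reaction energy is 1.0 kcal/mol in size, the median change of a difference 0.4 kcal/mol; eight in ten differences change by 0.8 kcal/mol or less; ranking is possible in the gas phase for 124 pairs: in the conductor-like model of acetonitrile the ranking comes out the same in 115, opposite in none, too close to call in 9; that count includes this pair.

Looking ahead to the next pair of this class, carry the difference in the gas phase over unchanged; eight times out of ten the difference in the conductor-like model of acetonitrile lies within 0.8 kcal/mol of that; the lower member stays the lower in 115 of 124 pairs that can be ranked; for a single reaction energy the median shift is 1.0 kcal/mol, two times the difference's 0.4 kcal/mol or more; agreement between the two settings is counted; the accuracy of the continuum model is a separate matter.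

For this pair the rule is off by 0.4 kcal/mol, a miss within the 0.8 kcal/mol that covers eight pairs in ten; and the isopropyl member keeps the lower reaction energy from the gas phase to the conductor-like model of acetonitrile.

How often such an estimate holds was counted on some computed cases of the class; for further cases it may hold less often.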